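Groups first, read off `O=[C:5]1[CH2:6]/[C:3](=C\c2ccoc2)[O:2]1>>O=[C:5]=[CH2:6].C(c1ccoc1)=[C:3]=[O:2]`. The reactant `O=[C:5]1[CH2:6]/[C:3](=C\c2ccoc2)[O:2]1` has a carbonyl oxygen on C5, two hydrogens on C6, and on C3 an exocyclic double bond to a carbon that bears one hydrogen and a furan ring.

The step drawn here, read from left to right, is a [2+2] cycloreversion of a 4-alkylidene beta-lactone to two ketenes.

Ring check: O2, C3, C6 and C5 make up a four-membered ring, with O2 as the lactone's ring oxygen and C5 as its carbonyl carbon. C6 is the methylene between C5 and C3. C3 has three neighbours: O2, C6 and the exocyclic carbon. The furan stands one atom away from C3, on that exocyclic carbon, and it is attached through the furan carbon one atom removed from the furan oxygen. The furan carries no other group, and none of its atoms is labelled.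

Two bonds break, C6-C3 and C5-O2, and these two ring bonds share no atom. The other two ring bonds stay in place: C6-C5 rises to a double bond, and O2-C3 rises to a double bond. That leaves two molecules. One is plain ketene, `O=[C:5]=[CH2:6]`, where C5 now bears double bonds to its carbonyl oxygen and to C6, and C6 has its two hydrogens. The other is the furan-bearing ketene, `C(c1ccoc1)=[C:3]=[O:2]`, where C3 now bears double bonds to O2 and to the exocyclic carbon, and that carbon has its hydrogen and the furan.

Geometries from B3LYP-D3(BJ)/def2-SVP; on them electronic energies in the gas phase, barriers from the reactant at its lowest located minimum.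

Between B3LYP/def2-SVP and B3LYP-D3(BJ)/def2-SVP this step's barrier moves by -1.3 kcal/mol: from 50.5 kcal/mol to 49.2 kcal/mol.

Of its class 42 steps are computed alike: for them that move has a median of -1.3 kcal/mol, and eight of ten lie between -1.9 kcal/mol and -1.0 kcal/mol: this step lies inside that span.

A next step of this class computed alike: its barrier at B3LYP/def2-SVP plus the class's median, give or take 0.6 kcal/mol, is what to expect at B3LYP-D3(BJ)/def2-SVP: it held in eight of ten or more of these steps.

For this step too the sum came within the allowance: 49.2 kcal/mol, 0.0 kcal/mol from its barrier at B3LYP-D3(BJ)/def2-SVP; without the median added the miss is 1.3 kcal/mol; this step is one of the 42 steps counted.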